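What could the forecaster see? Only the drawing, `C[c:9]1[n:8][c:2](C)[nH:1][c:3]1O>>[H]/[N:1]=[C:3](\O)[C:9]1(C)[N:8]=[C:2]1C`, the list of bonds that change, and the method. It had no energy, no length and no bond order. I start from the same place.

The reactant `C[c:2]1[n:8][c:9](C)[c:3](O)[nH:1]1` is a five-membered ring. N1 carries a hydrogen, C3 carries the hydroxy group, C2 and C9 each carry a methyl group. N8 sits between C2 and C9. In the product `[H]/[N:1]=[C:3](\O)[C:9]1(C)[N:8]=[C:2]1C` I find a three-membered ring made of C9, N8 and C2. So N1-C2 breaks and C2-C9 forms. N1 stays on C3, outside the small ring.

Now the forecast. The forecaster reasoned that the flat ring gives up its special stabilisation. It thought that the small ring of the product pays nothing back for that. The step should therefore cost a great deal of energy, and the forecaster expected a very high barrier. The forecaster pictured a plain switch of two bonds, and it expected no resting point on the way. It reasoned that the methyl groups would help little. The forecaster thought that C2 would already be close to C9 at the start, because only N8 separates them. It expected the new bond to have shortened somewhat from there at the saddle point. It expected the old bond to be stretched beyond an ordinary single bond. The forecaster concluded that the transition state would be late, and it judged that an energy-rich product should pull the saddle point toward itself.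

On to the calculation. I take geometry before energy. The reacting atoms form a ring of four atoms at the saddle point. I begin with the new bond, where the optimised saddle point has C2-C9 measuring 1.94 Å at the transition state. The forecast of 1.95 Å for C2-C9 is 0.01 Å longer than the calculated value and counts as a hit. For reference, the same bond ends as C2-C9 measuring 1.46 Å at the product end of the path.

Then the old bond. It starts as N1-C2 measuring 1.38 Å at the reactant end of the path. At the top of the path I find N1-C2 measuring 2.17 Å at the transition state. On this distance, the forecast of 2.05 Å for N1-C2 is 0.12 Å shorter than the calculated value and counts as a hit.

Next question: how high? One convention is needed: unless something else is named, an energy here is an electronic energy at M06-2X/def2-TZVP on geometries from B3LYP-D3(BJ)/def2-SVP in the gas phase, and a barrier is counted from the minimum at the reactant end of the path. Two other functionals come in beforehand. One gives a 93.2 kcal/mol barrier in electronic energy above the minimum at the reactant end of the path at B3LYP-D3(BJ)/def2-SVP in the gas phase. The other gives a 90.5 kcal/mol barrier in electronic energy above the minimum at the reactant end of the path at ωB97M-V/def2-TZVP//B3LYP-D3(BJ)/def2-SVP in the gas phase. The value I want to judge is a 91.6 kcal/mol barrier in electronic energy above the minimum at the reactant end of the path at M06-2X/def2-TZVP//B3LYP-D3(BJ)/def2-SVP in the gas phase. The blind forecast of 72.0 kcal/mol for the barrier in electronic energy above the minimum at the reactant end of the path at M06-2X/def2-TZVP//B3LYP-D3(BJ)/def2-SVP in the gas phase lies 19.6 kcal/mol under the calculated value. The product end lies at a 40.5 kcal/mol reaction energy in electronic energy between the minima at the two ends of the path at M06-2X/def2-TZVP//B3LYP-D3(BJ)/def2-SVP in the gas phase.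

How far along are the two bonds at the saddle point? A definition is due: by bond order is meant the Wiberg bond order in the IAO basis, by charge the IAO charge, at B3LYP-D3(BJ)/def2-SVP. For the bond to nitrogen, N1-C2 has covered 78% of the way to its product bond order at the transition state. For the bond between the carbons, C2-C9 has covered 36% of the way to its product bond order. Across both, the two forming and breaking bonds have made 57% of their change in bond order on average. As to where the saddle point sits, the blind forecast that the transition state would be late does not hold: the transition state is central.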